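Which bonds have to be made and broken in `[CH:3]#[N+:7][NH-:1].C[C:4](C=O)=[CH2:9]>>C[C@:4]1(C=O)[CH:3]=[N:7][NH:1][CH2:9]1`?

As drawn, from left to right, this step is a 1,3-dipolar cycloaddition of a nitrile imine to an alkene.

What stands on the left? The molecule `[CH:3]#[N+:7][NH-:1]` is an open chain of three heavy atoms, with N7 in the middle, C3 at one end and N1 at the other. N7 bears the formal positive charge and N1 the formal negative charge. Its partner `[CH2:9]=[C:4](C)C=O` is neutral, and its double bond joins C4 to C9.

What stands on the right? The single neutral molecule `C[C@:4]1(C=O)[CH:3]=[N:7][NH:1][CH2:9]1` holds a five-membered ring of C3, C4, C9, N1 and N7.

Which bonds are new, and which are gone? C3-C4 forms, and N1-C9 forms. C3-N7 drops from a triple to a double bond, and C4-C9 drops to a single bond. No pair of bonded atoms on the left comes apart entirely.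

What sits at the reacting atoms? C3 and N1 carry one hydrogen each, and C9 carries two. C4 carries a methyl group and a formyl group, and the product is drawn with one configuration at this carbon.

The geometries, the harmonic frequencies and the energies all come from one level, B3LYP-D3(BJ)/def2-SVP in the gas phase; the class is one in which two molecules become one; for both reaction energies the reactant side's energy is taken off the product side's: a difference between the separate, relaxed molecules of the two sides.

This step's reaction energy is -56.6 kcal/mol in electronic energy and -50.7 kcal/mol with zero-point energy: a correction of +5.9 kcal/mol.

Every vibration keeps some energy even at absolute zero, its zero-point energy; two molecules end as one, so free motion has turned into further vibrations, and the product side holds more zero-point energy.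

Leaving the class aside and counting all 22,029 computed steps in which two molecules become one, none larger than 28 non-hydrogen atoms, the corrections have their median at +4.5 kcal/mol; +3.4 kcal/mol to +5.6 kcal/mol holds four in five; for a similar step of a class not counted here: add 4.5 kcal/mol to its electronic reaction energy; margin 1.1 kcal/mol. That count is mostly of cycloadditions, though, and a whole class of any kind can lie outside its margin.

The 324 steps counted for this class have their median correction at +5.7 kcal/mol, and four in five of the corrections lie between +4.5 kcal/mol and +6.3 kcal/mol; this step's own correction lies inside that range.

With the class known, add 5.7 kcal/mol to a further step's electronic reaction energy to get the one with zero-point energy, with a margin of 1.2 kcal/mol (how far that range reaches from its median); it is the correction's spread that the margin measures: how accurate the reaction energy is at this level is another matter.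

Here the rule by the count of molecules yields -52.1 kcal/mol and the calculation -50.7 kcal/mol: a gap of 1.4 kcal/mol, outside that rule's margin of 1.1 kcal/mol.

Worked with the class's median, -56.6 kcal/mol plus 5.7 kcal/mol comes to -50.9 kcal/mol, 0.2 kcal/mol from the computed -50.7 kcal/mol, inside the class's margin of 1.2 kcal/mol; here the class's rule comes nearer.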